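We begin with what the forecaster has on the board: the structures, the bonds that change, the level and the medium, and none of the numbers. It sees no geometry of a transition state and no energy. The step we draw for it is `CC(=O)O/[CH:6]=[CH:1]/[CH:7]=[CH2:2].N#C[C:8](C#N)=[CH2:5]>>CC(=O)O[C@@H:6]1[CH:1]=[CH:7][CH2:2][C:8](C#N)(C#N)[CH2:5]1`. As drawn, from left to right, this step is a Diels-Alder reaction. Partner A is `[CH2:2]=[CH:7]/[CH:1]=[CH:6]/OC(C)=O`, which bears C1, C2, C6 and C7, and partner B is `[CH2:5]=[C:8](C#N)C#N`, which bears C5 and C8.

Let us read the drawing before we reason from it. C6 carries the oxygen of the ester group, and C2 is the methylene end of the same chain. C8 carries both cyano groups, and C5 is the methylene end beside it. Two bonds form, C2-C8 and C6-C5. C7-C1 rises to a double bond, while C2-C7, C1-C6 and C8-C5 each drop to a single bond. The six carbons C6, C1, C7, C2, C8 and C5 thus close a six-membered ring that keeps the ester group on C6 and both cyano groups on C8.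

The forecaster reasoned that the donor oxygen on partner A and the two acceptor groups on partner B would bring the frontier orbitals close, so the barrier should be low. It reasoned that the largest orbital coefficients should sit on C6 and C5, so C6-C5 should be short at the transition state, but that premise is mistaken for partner A, where the donor oxygen puts the larger HOMO coefficient on the far end, C2. The forecaster expected C2-C8 to be much longer, since the two cyano groups should stabilize negative charge at C8. The forecaster concluded that the transition state would be early, since an exothermic step should place it on the reactant side.

How high is the climb? Unless something else is named, an energy here is a free energy (harmonic, 1 atm) at ωB97M-V/def2-TZVP on geometries from B3LYP-D3(BJ)/def2-SVP in the gas phase and a barrier is counted from the separated molecules. The calculation arrives at a barrier that comes to 28.4 kcal/mol above the separated molecules, in free energy (harmonic, 1 atm) at ωB97M-V/def2-TZVP//B3LYP-D3(BJ)/def2-SVP in the gas phase. The blind forecast of 15.0 kcal/mol for the barrier in free energy (harmonic, 1 atm) above the separated molecules at ωB97M-V/def2-TZVP//B3LYP-D3(BJ)/def2-SVP in the gas phase was 13.4 kcal/mol too low. The step as a whole comes with a reaction energy of -27.3 kcal/mol between the separate, relaxed molecules of the two sides, in free energy (harmonic, 1 atm) at ωB97M-V/def2-TZVP//B3LYP-D3(BJ)/def2-SVP in the gas phase.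

Now we go to the saddle point itself, which has a single imaginary frequency of 491i cm-1. The path runs in one stage. We take the distance between C2 and C8 next. The optimised structure has C2-C8 measuring 2.48 Å at the transition state. The forecast of 2.65 Å for C2-C8 was 0.17 Å too long. The path ends with C2-C8 measuring 1.56 Å at the product end of the path. The other new bond stands with C6-C5 measuring 2.04 Å at the transition state. The forecast of 2.10 Å for C6-C5 was 0.06 Å too long, which counts as a hit. The ring closes with C6-C5 measuring 1.53 Å at the product end of the path.

How far have the electrons gone? By bond order is meant the Wiberg bond order in the IAO basis, by charge the IAO charge, at B3LYP-D3(BJ)/def2-SVP. Between the partners, partner A has given up 0.22 e of charge at the transition state, and partner B has taken up 0.22 e of charge at the transition state. Along the chain of partner A we read a bond order of 1.56 for C2-C7 at the transition state, a bond order of 1.37 for C1-C6 and a bond order of 1.38 for C7-C1. Partner B shows a bond order of 1.35 for C8-C5. The new bonds carry a bond order of 0.24 for C2-C8 and a bond order of 0.47 for C6-C5. C2-C8 has made 25% of its change in bond order, and C6-C5 has made 47% of its change in bond order. On average the two forming bonds stand at 36% of their change in bond order. Turning to the motion across the saddle point, C2-C8 makes up 28% of the stretching of the two forming bonds in the imaginary mode, and C6-C5 makes up 72% of the stretching of the two forming bonds in the imaginary mode. C6-C5 is further along than C2-C8 at the transition state. As for the look of this saddle point, the blind forecast that the transition state would be early holds: this is an early transition state.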